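Note to self on one rearrangement and its several barriers. As drawn, `Fc1cc[c:8]([N+:7]#[C-:9])cc1` is a benzene ring with fluorine on one carbon and, para to it, the ring carbon C8. On C8 sits nitrogen N7, which carries a formal plus charge and is triple-bonded to the terminal carbon C9, which carries a formal minus charge. In the product `Fc1cc[c:8]([C:9]#[N:7])cc1` the same ring carbon holds C9, nitrogen N7 is the end atom of the group, and the formal charges are gone. So C8-C9 forms and C8-N7 breaks in the same step, while fluorine stays where it was. One molecule goes in and one comes out.

What is open? How high is the saddle point between these two structures? When somebody says "the barrier", which number do they mean? Which way does that number go from one kind of energy to the next, and from where is it counted?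

For the bookkeeping: energies are given in electronic energy at ωB97M-V/def2-TZVP//B3LYP-D3(BJ)/def2-SVP in the gas phase, unless something else is named, and a barrier is counted from the reactant at its lowest located minimum. On that footing the step has a 37.0 kcal/mol barrier in electronic energy above the reactant at its lowest located minimum at ωB97M-V/def2-TZVP//B3LYP-D3(BJ)/def2-SVP in the gas phase.

Now up the ladder of energy kinds, beginning with zero-point energy, where the calculation finds a 35.4 kcal/mol barrier in electronic energy with zero-point energy above the reactant at its lowest located minimum at ωB97M-V/def2-TZVP//B3LYP-D3(BJ)/def2-SVP in the gas phase. Seen as a shift, going from electronic energy to electronic energy with zero-point energy at B3LYP-D3(BJ)/def2-SVP in the gas phase lowers the barrier, counted from the reactant at its lowest located minimum, by 1.6 kcal/mol. The next rung is enthalpy, with a 35.3 kcal/mol barrier in enthalpy above the reactant at its lowest located minimum at ωB97M-V/def2-TZVP//B3LYP-D3(BJ)/def2-SVP in the gas phase. As a shift, going from electronic energy to enthalpy at B3LYP-D3(BJ)/def2-SVP in the gas phase lowers the barrier, counted from the reactant at its lowest located minimum, by 1.7 kcal/mol. Free energy comes next, and the step shows a 35.2 kcal/mol barrier in free energy (harmonic, 1 atm) above the reactant at its lowest located minimum at ωB97M-V/def2-TZVP//B3LYP-D3(BJ)/def2-SVP in the gas phase. The matching shift: going from electronic energy to free energy (harmonic, 1 atm) at B3LYP-D3(BJ)/def2-SVP in the gas phase lowers the barrier, counted from the reactant at its lowest located minimum, by 1.8 kcal/mol.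

The low modes are the next thing to vary. The treatment after Grimme places the entropy of each vibration between that of a harmonic oscillator and that of a free rotor, the softer the vibration the closer to the rotor, and it leaves zero-point energy and enthalpy harmonic. With this treatment the step has a 35.1 kcal/mol barrier in free energy (low modes after Grimme, 1 atm) above the reactant at its lowest located minimum at ωB97M-V/def2-TZVP//B3LYP-D3(BJ)/def2-SVP in the gas phase. Again as a shift, going from electronic energy to free energy (low modes after Grimme, 1 atm) at B3LYP-D3(BJ)/def2-SVP in the gas phase lowers the barrier, counted from the reactant at its lowest located minimum, by 1.9 kcal/mol.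

The standard state comes at the end of the ladder. Harmonic vibrations give a 35.2 kcal/mol barrier in free energy (harmonic, 1 M) above the reactant at its lowest located minimum at ωB97M-V/def2-TZVP//B3LYP-D3(BJ)/def2-SVP in the gas phase. The Grimme treatment gives a 35.1 kcal/mol barrier in free energy (low modes after Grimme, 1 M) above the reactant at its lowest located minimum at ωB97M-V/def2-TZVP//B3LYP-D3(BJ)/def2-SVP in the gas phase.

Now the zero of the count. Only one molecule goes in, so no complex of two partners enters here. There remains the minimum at the far reactant end of the path, a starting point of its own, and from it the step has a 37.0 kcal/mol barrier in electronic energy above the minimum at the reactant end of the path at ωB97M-V/def2-TZVP//B3LYP-D3(BJ)/def2-SVP in the gas phase.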